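`N#CC[C:9]#[CH:5].C[S:2][OH:7]`

Bonds to make: C5-H7 and C9-S2. Bond to break: O7-H7. The reaction is `N#CC[C:9]#[CH:5].C[S:2][OH:7]>>C[S@@:2]([C:9](CC#N)=[CH2:5])=[O:7]`. As drawn, from left to right, this step is a syn addition of a sulfenic acid to an alkyne over five centres, giving the vinyl sulfoxide.

I read the labels on the left side. C5 is the terminal alkyne carbon and holds one hydrogen of its own. C9 is the inner alkyne carbon, and it carries the methylene group with the cyano group on it. C9 holds no hydrogen on either side. S2 holds a methyl group and O7. H7 is bonded to O7.

Now the right side. C5 holds two hydrogens, and one of them is the former H7. C9 holds S2, the methylene group and C5. S2 has three neighbours: the methyl carbon, C9 and O7. The sulfur-oxygen link is drawn single on the left and double on the right. C5-C9 is drawn triple on the left and double on the right. The methyl group and the cyano group stay as they are.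

So H7 has to pass from O7 to C5, and S2 has to end up on C9. That is my map of the atoms, and I commit to it. Two things stay open: where the transition state lies, and how the two changes at H7 run against each other.

I fix my bookkeeping now. Unless something else is named, barriers are counted from the complex of the two partners and given in electronic energy, in the gas phase, at B3LYP-D3(BJ)/def2-SVP. Charges are IAO charges and bond orders are Wiberg bond orders in the IAO basis.

The atoms to watch are H7, O7, C5, C9 and S2. 3% into the stretch of the path in which the bonds change, the electronic energy at B3LYP-D3(BJ)/def2-SVP in the gas phase stands at 5.0 kcal/mol above the complex of the two partners; C5-H7 is 1.92 Å long (bond order 0.06), C9-S2 is 2.81 Å long (0.07), O7-H7 is 0.98 Å long (0.80).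

Do O7-H7 and C5-H7 change together or one after the other? Along the path O7-H7 and C5-H7 change together. The path has a single stage.

The third bond is C9-S2. C9-S2 is half changed at 54% of the stretch of the path in which the bonds change.

Where does the transition state lie? 53% of that stretch lies before the transition state. Judged by how far the bond changes have come at the transition state, 39% on average (under 40% early, over 60% late), the transition state is early; the per cent of the stretch says where it lies on the way, which is another measure.

How high is the barrier? The calculation puts the climb at a barrier of 14.0 kcal/mol above the complex of the two partners, in electronic energy at B3LYP-D3(BJ)/def2-SVP in the gas phase. Beside it stands a barrier of 17.5 kcal/mol above the complex of the two partners, in electronic energy at ωB97M-V/def2-TZVP//B3LYP-D3(BJ)/def2-SVP in the gas phase.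

I look once more at H7, then at C9 and S2. 53% into the stretch of the path in which the bonds change, the electronic energy at B3LYP-D3(BJ)/def2-SVP in the gas phase stands at 14.0 kcal/mol above the complex of the two partners; C5-H7 is 1.50 Å long (bond order 0.32), C9-S2 is 2.34 Å long (0.40), O7-H7 is 1.13 Å long (0.55). At 53% of that stretch the path is not yet at its end: the energy there lies 32.7 kcal/mol above the minimum at the product end of the path. The calculation gives a reaction energy of -18.7 kcal/mol between the minima at the two ends of the path, in electronic energy at B3LYP-D3(BJ)/def2-SVP in the gas phase.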